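`C[C:3](C)=[N+:7]=[N-:6].C[C:4](C)=[N:8]C(F)(F)F`

Five atoms make up the ring in which the bonds change: C3, N7, N6, N8 and C4. Three of them come from one molecule and two from the other, and the reaction as drawn is `C[C:3](C)=[N+:7]=[N-:6].C[C:4](C)=[N:8]C(F)(F)F>>C[C:3]1(C)[N:7]=[N:6][N:8](C(F)(F)F)[C:4]1(C)C`. As drawn, from left to right, this step is a 1,3-dipolar cycloaddition of a diazo compound to an imine. In the diazo compound, C3 carries two methyl groups and is joined to N7 by a double bond; N7 bears the formal positive charge, and N6, at the end of the chain, bears the formal negative charge. In the imine, C4 also carries two methyl groups and is joined to N8 by a double bond, and N8 carries the trifluoromethyl group. Neither C3 and C4 nor N6 and N8 are bonded to each other in the two starting molecules. Two bonds form: C3-C4 closes the carbon side of the ring, and N6-N8 closes the nitrogen side. C3-N7 drops to a single bond, and C4-N8 drops to a single bond. Read around the ring of the drawn product, `C[C:3]1(C)[N:7]=[N:6][N:8](C(F)(F)F)[C:4]1(C)C`, the sequence of the atoms is C3, N7, N6, N8, C4. C3 and C4 each end up with two methyl groups and two ring neighbours, N8 keeps the trifluoromethyl group, and the product carries no formal charge.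

Unless something else is named, barriers are counted from the complex of the two partners and given in electronic energy, in the gas phase, at B3LYP-D3(BJ)/def2-SVP. The bond orders are of Wiberg's kind, in the IAO basis. Where does the transition state lie? The transition state comes at 42% of the stretch of the path in which the bonds change. The bonds to look at there are C3-C4 and N6-N8. 42% of the way along the stretch of the path in which the bonds change, the electronic energy at B3LYP-D3(BJ)/def2-SVP in the gas phase lies 16.2 kcal/mol above the complex of the two partners; C3-C4 measures 2.07 Å (bond order 0.49), N6-N8 measures 2.23 Å (0.27). How far have the two forming bonds changed at that point? At the transition state the two forming bonds stand, on average, at 38% of their change in bond order; under 40% counts as early and over 60% as late, so it is early; the per cent of the stretch measures something else, the place on the way. How high is the climb? In the calculation, the climb comes out as a barrier of 16.2 kcal/mol in electronic energy above the complex of the two partners at B3LYP-D3(BJ)/def2-SVP in the gas phase. Beside it stands a barrier of 16.5 kcal/mol in electronic energy above the complex of the two partners at ωB97M-V/def2-TZVP//B3LYP-D3(BJ)/def2-SVP in the gas phase.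

Do C3-C4 and N6-N8 change together, or one after the other? Along the path N6-N8 lags behind C3-C4. C3-C4 has made half of its change by 42% of the stretch of the path in which the bonds change, and N6-N8 has made half of its change by 65% of that stretch. Along the path the bonds change in one stage. Attention turns to N6-N8 and C3-C4 once more. 97% of the way along the stretch of the path in which the bonds change, the electronic energy at B3LYP-D3(BJ)/def2-SVP in the gas phase lies 7.5 kcal/mol below the complex of the two partners; C3-C4 measures 1.58 Å (bond order 0.93), N6-N8 measures 1.51 Å (0.95). The point at 97% of that stretch is not the path's end: its energy stands 8.7 kcal/mol above the minimum at the product end of the path. The calculation gives a -16.2 kcal/mol reaction energy in electronic energy between the minima at the two ends of the path at B3LYP-D3(BJ)/def2-SVP in the gas phase.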